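Note to self, start with the groups in `CS[C:1](=[S:6])[O:5][C@@H:3](C)[CH2:2]C(C)C`. C3 bears a methyl group, one hydrogen and O5, and it is a stereocentre as drawn. Its neighbour C2 is a methylene carbon: it carries an isopropyl group and two hydrogens, one of them the named H2. O5 links C3 to C1, the thiocarbonyl carbon, and C1 also holds the doubly bonded S6 and a methylthio group. This makes the reactant a xanthate of a secondary alcohol. The whole step as drawn: `CS[C:1](=[S:6])[O:5][C@@H:3](C)[CH2:2]C(C)C>>CS[C:1]([SH:6])=[O:5].CC(C)/[CH:2]=[CH:3]/C`. As drawn, from left to right, this step is a Chugaev elimination.

One molecule goes in, two come out. Walk the chain from the sulfur: S6, C1, O5, C3, C2, H2. That is five bonds from S6 to H2 in the reactant. In the step the H2-S6 bond forms and the H2-C2 bond breaks, handing H2 from carbon to sulfur. The C3-O5 bond breaks as well, and this is the link that joins the two future products. At the saddle point the reacting atoms S6, C1, O5, C3, C2 and H2 form a ring of six atoms. The methyl on C3, the isopropyl group on C2 and the methylthio group on C1 appear in none of the bond changes.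

What is new in the products: C2-C3 rises to a double bond, drawn trans, with one hydrogen on each carbon, the isopropyl group on C2 and the methyl group on C3. On the other fragment O5-C1 rises to a double bond and C1-S6 drops to a single bond, and S6 now bears the former H2 as a thiol sulfur.

Electronic energies in the gas phase, barriers from the reactant at its lowest located minimum; both levels on geometries from B3LYP-D3(BJ)/def2-SVP. At B3LYP-D3(BJ)/def2-SVP this step's barrier is 34.2 kcal/mol, at ωB97M-V/def2-TZVP 40.2 kcal/mol: a move by +6.0 kcal/mol. Over 94 steps of the class, computed alike, that change has a median of +6.1 kcal/mol; its middle eight tenths run from +5.3 kcal/mol to +7.6 kcal/mol: this step lies inside that span. A next step of this class computed alike: its barrier at B3LYP-D3(BJ)/def2-SVP plus the class's median, give or take 1.5 kcal/mol, is what to expect at ωB97M-V/def2-TZVP: it held in eight of ten or more of these steps. For this step too the sum came within the allowance: 40.3 kcal/mol, 0.1 kcal/mol from its barrier at ωB97M-V/def2-TZVP; without the median added the miss is 6.0 kcal/mol; this step is itself among the 94 steps counted.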